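`C[C:9]#[CH:7].c1cc([S:4][OH:2])ccn1>>C[C:9](=[CH2:7])[S@:4](c1ccncc1)=[O:2]`

`C[C:9]#[CH:7].COc1ccc([S:4][OH:2])cc1>>COc1ccc([S@@:4]([C:9](C)=[CH2:7])=[O:2])cc1`

Each of the two reactions drawn here, read from left to right, is a syn addition of a sulfenic acid to an alkyne over five centres, giving the vinyl sulfoxide.

The one change between the two sulfenic acids is the ring on sulfur: the 4-pyridyl member carries a pyridine ring joined to S4 through the carbon opposite the ring nitrogen, and the 4-methoxyphenyl member carries a benzene ring with a methoxy group on the carbon opposite S4. That ring is bonded directly to S4, an atom that gains a bond in the reaction, and the ring's own atoms take part in no bond that is made or broken. The spot where the two rings differ lies further off, across the ring from S4. The partner in both members is propyne, a terminal alkyne: C7 is the end carbon with its one hydrogen, and C9 is the inner carbon with the methyl group. The acid end of each sulfenic acid is S4 bonded to O2, with the hydrogen H2 on O2. In both members the O2-H2 bond breaks, the C7-H2 bond forms and the C9-S4 bond forms. The C7-C9 triple bond ends as a double bond, and so does the O2-S4 single bond. Each product is a vinyl sulfoxide: S4 holds O2, its ring and C9, and C9 holds the methyl group and C7, now a terminal methylene.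

Each structure is the one optimised in the gas phase, with the solvent model added by a single-point calculation; either member's barrier starts from the separated molecules; every barrier below is an electronic energy at B3LYP-D3(BJ)/def2-SVP; no lower barrier is named where the two lie within 1.0 kcal/mol. For the 4-pyridyl member the barrier in the gas phase is 7.8 kcal/mol, for the 4-methoxyphenyl member it is 6.6 kcal/mol; the gap is 1.2 kcal/mol, and the lower barrier is the 4-methoxyphenyl member's. In a conductor-like polarizable continuum model of toluene, the 4-pyridyl member has a barrier of 9.7 kcal/mol and the 4-methoxyphenyl member one of 8.3 kcal/mol; the 4-methoxyphenyl member's is the lower by 1.4 kcal/mol. Set against the gas phase, the conductor-like model of toluene moves the 4-pyridyl member's barrier by +1.9 kcal/mol and the 4-methoxyphenyl member's by +1.7 kcal/mol; the gap between the two, counted as the 4-methoxyphenyl member's barrier less the 4-pyridyl member's, changes from -1.2 kcal/mol to -1.4 kcal/mol, by 0.2 kcal/mol. For the 274 pairs counted in this class, which 197 reactions make up, the same change of medium moves a barrier by 1.8 kcal/mol in the median and a pair's gap by 0.2 kcal/mol, sizes without sign; eight of ten gaps move by 0.4 kcal/mol or less; the order that is called in the gas phase, in 119 pairs, stands in the conductor-like model of toluene in 111, is turned round in none and is too close to call in 8; this pair is among those counted. If a further pair of this class is in question, the gap in the gas phase stands for the gap in the conductor-like model of toluene, give or take 0.4 kcal/mol in eight cases of ten; a single barrier is another matter: its median move, 1.8 kcal/mol, is at least twice the gap's, 0.2 kcal/mol; how true the continuum model is lies outside these numbers. For this pair the gap's move is 0.2 kcal/mol: within the 0.4 kcal/mol that covers eight cases of ten; the pair's order holds: the 4-methoxyphenyl member has the lower barrier in the gas phase and in the conductor-like model of toluene.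

How often such an estimate holds was counted on some computed cases of the class; for further cases it may hold less often.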